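Groups on the reacting atoms, from `COC[C@H:6]1[CH:1]=[CH:5][CH2:2][N:7]=[N:3]1>>COC/[CH:6]=[CH:1]\[CH:5]=[CH2:2].[N:7]#[N:3]`: C6 carries a methoxymethyl group and one hydrogen and is a stereocentre; C2 is a ring methylene with two hydrogens. The step drawn here, read from left to right, is a retro-Diels-Alder loss of dinitrogen from a 3,6-dihydropyridazine to a diene. The ring has six members: C6 is joined to N3 and C1, C2 to N7 and C5, with double bonds drawn at C1-C5 and N7-N3. C6-N3 breaks and C2-N7 breaks, and the two nitrogens leave as dinitrogen, with N7-N3 drawn triple there. C6-C1 rises to a double bond, C5-C2 rises to a double bond, and C1-C5 drops to a single bond. The open-chain diene has a terminal methylene at C2; at its other end, C6 bears the methoxymethyl group, drawn cis to C5 across C6-C1. Barriers are heights above the reactant at its lowest located minimum; one level serves throughout, B3LYP-D3(BJ)/def2-SVP, and the energies are electronic; the structures are the gas-phase ones throughout, and a solvent model is laid on them in single-point calculations. For this step the calculation gives a barrier of 17.5 kcal/mol in a conductor-like polarizable continuum model of acetonitrile and of 18.1 kcal/mol in the SMD (solvation model based on density) continuum model of acetonitrile, a shift of +0.6 kcal/mol with the change of model. Across the 345 steps counted in this class, eight of ten shifts lie from +0.5 kcal/mol to +0.9 kcal/mol, around a median of +0.7 kcal/mol; this step belongs to those counted and lies within that span. Turning to a further step of this class, the estimate of the barrier in the SMD model of acetonitrile is the value in the conductor-like model of acetonitrile plus 0.7 kcal/mol, in most cases within 0.2 kcal/mol, the farthest that the span runs from its median; the margin is as wide as the shift scatters in the class and says nothing of a model's accuracy. Taking this step as the case, 17.5 kcal/mol plus 0.7 kcal/mol is 18.2 kcal/mol; in the SMD model of acetonitrile the calculation finds 18.1 kcal/mol, and that leaves 0.1 kcal/mol, inside the margin; had nothing been added, 0.6 kcal/mol would lie between the two.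

How often such an estimate holds was counted on some computed cases of the class; for further cases it may hold less often.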